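`COc1ccc([C:9](=[O:10])[CH:4]=[C:2]=[O:7])cc1.CO[C:6]#[CH:8]`

A methoxy group sits on C6 of the alkyne `CO[C:6]#[CH:8]`, and the other alkyne carbon, C8, carries one hydrogen. In `COc1ccc([C:9](=[O:10])[CH:4]=[C:2]=[O:7])cc1`, C9 is a ketone carbon with O10 on it and a methoxy-substituted benzene ring beside it; next along the chain stands C4, which carries one hydrogen, and then C2, the ketene carbon, with O7 on it. The two molecules give `COc1ccc(-[c:9]2[o:10][c:6](OC)[cH:8][c:2](=[O:7])[cH:4]2)cc1` as the one product.

As drawn, from left to right, this step is a [4+2] cycloaddition of an alpha-oxoketene with an alkyne to a 4H-pyran-4-one.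

The ketene partner brings four atoms to the new ring: O10, C9, C4 and C2. The alkyne brings two: C6 and C8. The product has one six-membered ring with a single oxygen in it. Two bonds form, and no bond is gone from the drawing. O10-C6 is a new bond that ties the ketone oxygen to the methoxy-bearing alkyne carbon. C2-C8 is a new bond that ties the ketene carbon to the alkyne carbon with the hydrogen. O10-C9 drops to a single bond, and O10 becomes the ring oxygen between C9 and C6. C9-C4 rises to a double bond. C4-C2 drops to a single bond. C6-C8, a triple bond in the alkyne, is a double bond in the ring. On the product side, C6 has two oxygens on it, O10 and the methoxy oxygen. C9 has O10 and the benzene ring on it. C2 stands between C4 and C8 as the ring's carbonyl carbon, with O7 on it.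

A reaction energy is the difference between the separate, relaxed molecules of the two sides; the energies are electronic, in the gas phase; both levels are run on one set of geometries, from B3LYP-D3(BJ)/def2-SVP. At B3LYP-D3(BJ)/def2-SVP this step's reaction energy is -73.9 kcal/mol; at B3LYP-D3(BJ)/def2-TZVP it is -66.4 kcal/mol, a shift of +7.5 kcal/mol. Within the class, over 277 counted steps, the median shift is +7.7 kcal/mol, with eight of ten between +7.0 kcal/mol and +8.8 kcal/mol; among those counted, this step lies inside that span. Given a further step of the class, its reaction energy at B3LYP-D3(BJ)/def2-SVP plus 7.7 kcal/mol stands for the one at B3LYP-D3(BJ)/def2-TZVP, allowing 1.1 kcal/mol, as far as that span reaches from the median; such a margin covers the move from one level to the other and says nothing of the error left at the second. Applied to this step, the rule turns -73.9 kcal/mol into -66.2 kcal/mol (plus 7.7 kcal/mol), against -66.4 kcal/mol at B3LYP-D3(BJ)/def2-TZVP; the difference, 0.2 kcal/mol, is inside the margin.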